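`CC/[CH:6]=[N+:4](/C)[O-:5].COC[C:1]#[CH:2]`

The ring of atoms where the bonds change, noted for my own later use: at the saddle point the reacting atoms form a ring of five, C6, N4, O5, C1 and C2, and the step that carries them is `CC/[CH:6]=[N+:4](/C)[O-:5].COC[C:1]#[CH:2]>>CC[C@H:6]1[N:4](C)[O:5][C:1](COC)=[CH:2]1`. As drawn, from left to right, this step is a 1,3-dipolar cycloaddition of a nitrone to an alkyne.

Left side, one molecule at a time. The nitrone is `CC/[CH:6]=[N+:4](/C)[O-:5]`. Its reacting stretch is three atoms long: C6 is doubly bonded to N4, and N4 is singly bonded to O5. As drawn, N4 carries the formal positive charge and O5 the formal negative one. C6 bears one hydrogen and an ethyl group, N4 bears a methyl group, and O5 has no bond other than the one to N4.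

The alkyne is `COC[C:1]#[CH:2]`. Its reacting pair is C1 and C2, joined by the triple bond. C2 is the terminal carbon and bears one hydrogen. C1 bears the methoxymethyl group: a methylene carbon joined to C1, then an ether oxygen, then a methyl group. No bond of that ether oxygen changes.

Right side: `CC[C@H:6]1[N:4](C)[O:5][C:1](COC)=[CH:2]1`. Walking around the product gives C6 to N4, N4 to O5, O5 to C1, C1 to C2, and C2 back to C6, a five-membered ring as drawn.

What does each end of the alkyne meet? Two bonds form. C6-C2 joins the nitrone carbon to the terminal alkyne carbon, and O5-C1 joins the nitrone oxygen to the alkyne carbon bearing the methoxymethyl group. As drawn, no bond breaks. C6-N4 drops to a single bond, and C2-C1 drops to a double bond, which sits in the new ring. N4-O5 is drawn single on both sides. Both formal charges are gone in the product.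

The groups stay on their atoms: the ethyl group and a hydrogen on C6, the methyl group on N4, the methoxymethyl group on C1, a hydrogen on C2. C6 now carries four different substituents and is drawn as a stereocentre with a defined configuration.

How far a bond has come means the share that it has made of its change in Wiberg bond order between the path's two ends; energies are electronic, at B3LYP-D3(BJ)/def2-SVP, in the gas phase, counted from the complex of the two partners. The step has a barrier of 14.5 kcal/mol and a reaction energy of -43.6 kcal/mol. The saddle point has C6-C2 at 2.16 Å (bond order 0.35) and O5-C1 at 2.18 Å (bond order 0.28). 30%: so far, on the mean, the two forming bonds have come at the saddle point; over 223 steps of the class, computed alike, the median is 31%, and the middle eight tenths run from 28% to 33%: this step lies inside that span. These steps split at their median reaction energy, -43.3 kcal/mol: the more downhill half has its saddle points at a median of 29%, the other half at 32%: in this class the bonds have come less far at the saddle points of the more downhill steps; this step is of the more downhill half. Three classes, computed alike and ordered by their median reaction energies, each with that median and, behind it, the median of how far the bonds have come at its saddle points: this step's own class, 223 steps: -43.3 kcal/mol, 31%; 66 steps of the kind a transfer of two hydrogens from formic acid to a carbonyl group, drawn as one step: -17.7 kcal/mol, 42%; 54 steps of the kind an ester pyrolysis (syn elimination of an acid from a carboxylic or carbonic ester): +9.6 kcal/mol, 53%. On a next step of this step's class allow for 3 points to either side of the class's median: eight of ten or more of its steps lie within that; less far the more downhill that next step is.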